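Question: what barrier does each level of theory give for the step `C[C:13]1=[CH:8][CH2:1][CH2:12][CH:7]=[C:4]1C=O.N#C/[CH:9]=[CH:11]/C#N>>C[c:13]1[cH:8][cH:1][cH:12][cH:7][c:4]1C=O.N#C[CH2:9][CH2:11]C#N` on the structures optimised at a single level?

The molecule on the left has a six-membered ring with a methyl group on C13 and a formyl group on C4, and these two substituted carbons are ring neighbours. The hydrogens that move stand on C1 and C12, two adjacent ring carbons that each carry two hydrogens. C1 is bonded to C8, and C12 to C7. The second molecule has a carbon-carbon double bond between C9 and C11, and each of these two carbons bears one cyano group. As drawn, H1 leaves C1 and binds to C9, while H12 leaves C12 and binds to C11. Two bonds break, H1-C1 and C12-H12, and two form, H1-C9 and H12-C11. C9-C11 drops to a single bond, and C1-C12 gains double-bond character as the ring becomes a benzene ring.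

As drawn, from left to right, this step is a transfer of two hydrogens from a dihydroarene to an alkene, drawn as one step.

The saddle point and the minima on both sides were optimised at B3LYP-D3(BJ)/def2-SVP in the gas phase. Every other level here is a single point on those structures. Two questions stay open: how high is the barrier at each level, and what is the reaction energy at each?

Unless the sentence names something else, read every energy as electronic energy at B3LYP-D3(BJ)/def2-SVP in the gas phase and every barrier as measured from the separated molecules.

The level of the structures themselves gives a 19.9 kcal/mol barrier at B3LYP-D3(BJ)/def2-SVP in the gas phase, in electronic energy, above the separated molecules. For the whole step it has a reaction energy of -37.5 kcal/mol at B3LYP-D3(BJ)/def2-SVP in the gas phase, in electronic energy, between the separate, relaxed molecules of the two sides.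

The next single point keeps the functional and changes the basis set. There the calculation arrives at a 23.6 kcal/mol barrier at B3LYP-D3(BJ)/def2-TZVP//B3LYP-D3(BJ)/def2-SVP in the gas phase, in electronic energy, above the separated molecules. Going from B3LYP-D3(BJ)/def2-SVP to B3LYP-D3(BJ)/def2-TZVP//B3LYP-D3(BJ)/def2-SVP, in electronic energy in the gas phase, raises the barrier, counted from the separated molecules, by 3.7 kcal/mol. The step now comes out with a reaction energy of -37.0 kcal/mol at B3LYP-D3(BJ)/def2-TZVP//B3LYP-D3(BJ)/def2-SVP in the gas phase, in electronic energy, between the separate, relaxed molecules of the two sides.

The two remaining single points change functional and basis set alike. What do they give for the same saddle point? The first of them has a 28.0 kcal/mol barrier at M06-2X/6-311+G(d,p)//B3LYP-D3(BJ)/def2-SVP in the gas phase, in electronic energy, above the separated molecules, and the whole step then shows a reaction energy of -38.6 kcal/mol at M06-2X/6-311+G(d,p)//B3LYP-D3(BJ)/def2-SVP in the gas phase, in electronic energy, between the separate, relaxed molecules of the two sides. Going from B3LYP-D3(BJ)/def2-SVP to M06-2X/6-311+G(d,p)//B3LYP-D3(BJ)/def2-SVP, in electronic energy in the gas phase, raises the barrier, counted from the separated molecules, by 8.1 kcal/mol.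

The last single point yields a 27.0 kcal/mol barrier at ωB97X-D/6-311+G(d,p)//B3LYP-D3(BJ)/def2-SVP in the gas phase, in electronic energy, above the separated molecules. For the step as a whole, the same structures carry a reaction energy of -38.1 kcal/mol at ωB97X-D/6-311+G(d,p)//B3LYP-D3(BJ)/def2-SVP in the gas phase, in electronic energy, between the separate, relaxed molecules of the two sides. Going from B3LYP-D3(BJ)/def2-SVP to ωB97X-D/6-311+G(d,p)//B3LYP-D3(BJ)/def2-SVP, in electronic energy in the gas phase, raises the barrier, counted from the separated molecules, by 7.1 kcal/mol.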